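`[Pd+:2]([c:4]1n[nH]/c(c2c1cccc2)=N\N=C\c1sc([N+]([O-])=O)cc1)(<-[OH:6][B-:5](O)([c:3]1sccc1)O)<-[P:1](C1CCCCC1)(C1CCCCC1)C1CCCCC1`

Begin with what stays the same on both sides of the step: Pd2 holds C4, P1 and O6, B5 holds O6 and its hydroxy groups, and the fused ring at C4 keeps its nitrothienyl chain. Here is the step: `[Pd+:2]([c:4]1n[nH]/c(c2c1cccc2)=N\N=C\c1sc([N+]([O-])=O)cc1)(<-[OH:6][B-:5](O)([c:3]1sccc1)O)<-[P:1](C1CCCCC1)(C1CCCCC1)C1CCCCC1>>[Pd:2](<-[OH:6][B:5](O)O)(<-[P:1](C1CCCCC1)(C1CCCCC1)C1CCCCC1)([c:4]1c2ccccc2/c([nH]n1)=N/N=C/c1ccc([N+](=O)[O-])s1)[c:3]1cccs1`

What happens here? What happens here is the transmetalation of an aryl boronate to palladium. The drawing puts a positive charge on Pd2 and a negative charge on B5, and B5 carries the thienyl ring through C3. The origin of both energies and geometries is a neural network potential, OrbMol v2. Which phosphine sits on Pd2? The phosphine is tricyclohexylphosphine, bound through P1. C3 already touches Pd2 at the start, though the drawing shows no bond between the two. The bond Pd2-C3 is completed, and C3-B5 is lost. This is a single step of the cycle, from a complex treated as formed.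

The forecaster saw only the drawing and reasoned from the charges. The negative boron, it judged, made the thienyl group unusually nucleophilic, and the electron-rich C3 already leaned on the vacant site opposite P1, so little reorganisation seemed necessary. The ring of Pd2, O6, B5 and C3 looked preorganised, which made the step mostly a shift of the thienyl group from boron to palladium. Ring strain and the placement of C3 opposite a strongly donating phosphine seemed to cost something, yet the electrophilic cationic metal and the rich thienyl ring pointed to a barrier of modest height. The forecaster then counted the gains: the charge separation vanished, the boron became neutral, and a strong metal-carbon bond replaced a weak, polarised carbon-boron bond, which promised a clearly downhill step even with boric acid left as a poor ligand opposite C4. A downhill step from a prepared start suggested a saddle point early to central, with C3 already near bonding to Pd2 and the bond from C3 to B5 moderately stretched.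

Now you can set that forecast against the calculation. The potential was built to copy ωB97M-V in def2-TZVPD. What does the saddle point look like? At the transition state the four atoms on Pd2 pair off, C3 across from P1 and O6 across from C4. Pd2-C3 is 2.14 Å at the saddle point, against 2.31 Å in the form it leaves and 2.05 Å in the form it reaches. The forecast of 2.22 Å for the forming bond at the transition state was 0.08 Å too long. C3-B5 is 1.66 Å in the form it leaves and 1.99 Å at the transition state. On the breaking bond at the transition state the forecaster named 1.85 Å, which is 0.14 Å too short. What about the other bonds around the metal? Pd2-O6 is 2.14 Å in the form it leaves and 2.17 Å in the transition state. Pd2-P1 reads 2.31 Å in the transition state, against 2.27 Å in the form it leaves and 2.37 Å in the form it reaches. B5-O6 goes from 1.54 Å through 1.47 Å at the saddle to 1.40 Å. The angle C4-Pd2-O6 goes from 172° in the form it leaves to 168° at the transition state and to 171° in the form it reaches.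

What does the climb cost? The measure is gas-phase electronic energy, from the first minimum. The path passes over a saddle point 7.3 kcal/mol above the start. The path was followed from a single initial conformer. On the barrier the forecaster offered 9.0 kcal/mol, which is 1.7 kcal/mol too high. The product faces a barrier of 9.5 kcal/mol for the way back. Where does the step finish? The end lies 2.2 kcal/mol below the start. For end minus start the guess was -16.0 kcal/mol, 13.8 kcal/mol too low.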